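One bond has to be made and one broken in `CC/[N:3]=[C:1](\C)[O:5][C:4](=O)CC(=O)OC>>CC[N:3]([C:1](C)=[O:5])[C:4](=O)CC(=O)OC`: N3-C4 forms and O5-C4 breaks. The step drawn here, read from left to right, is a Mumm rearrangement. In the reactant, C4 is the carbonyl carbon of an acyl group that also carries the methylene and, beyond it, the methyl ester. O5 links C4 to C1, and C1 carries a methyl group and a double bond to N3, which bears the ethyl group. In the product, C4 stands on N3, which now carries three carbon substituents: the ethyl group, C1 and C4. C1-O5 rises to a double bond and C1-N3 drops to a single bond. The acyl group thus travels between two atoms that are both bonded to C1.

The saddle point and the minima on both sides were optimised at B3LYP-D3(BJ)/def2-SVP, and each further level is a single point on those geometries. How high is the barrier of this step at the level of the geometry? And how far does that number differ when the energy is taken again at three further levels? Energies are given in electronic energy at B3LYP-D3(BJ)/def2-SVP in the gas phase and a barrier is counted from the reactant at its lowest located minimum, unless something else is named.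

The shifts come one level at a time, with the basis set taken up separately from the functional. With the basis set exchanged and the functional kept, from B3LYP-D3(BJ)/def2-SVP to B3LYP-D3(BJ)/6-31G(d)//B3LYP-D3(BJ)/def2-SVP the barrier, counted from the reactant at its lowest located minimum, moves by 0.2 kcal/mol: the two values count as about the same; both barriers are in electronic energy in the gas phase. With the functional exchanged and the basis set kept, from B3LYP-D3(BJ)/def2-SVP to ωB97X-D/def2-SVP//B3LYP-D3(BJ)/def2-SVP the barrier, counted from the reactant at its lowest located minimum, moves by 0.4 kcal/mol: the two values count as about the same; both barriers are in electronic energy in the gas phase. With functional and basis set both exchanged, from B3LYP-D3(BJ)/def2-SVP to ωB97X-D/6-311+G(d,p)//B3LYP-D3(BJ)/def2-SVP the barrier, counted from the reactant at its lowest located minimum, moves by 0.0 kcal/mol: the two values count as about the same; both barriers are in electronic energy in the gas phase.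

Now the barriers themselves, in the same sequence of levels. The step has to pass a barrier of 16.5 kcal/mol in electronic energy above the reactant at its lowest located minimum at B3LYP-D3(BJ)/def2-SVP in the gas phase. The exchanged basis set brings a barrier of 16.7 kcal/mol in electronic energy above the reactant at its lowest located minimum at B3LYP-D3(BJ)/6-31G(d)//B3LYP-D3(BJ)/def2-SVP in the gas phase. The exchanged functional brings a barrier of 16.9 kcal/mol in electronic energy above the reactant at its lowest located minimum at ωB97X-D/def2-SVP//B3LYP-D3(BJ)/def2-SVP in the gas phase, and the last single point brings a barrier of 16.5 kcal/mol in electronic energy above the reactant at its lowest located minimum at ωB97X-D/6-311+G(d,p)//B3LYP-D3(BJ)/def2-SVP in the gas phase.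

There remains the energy of the whole step, taken in that sequence again. The calculation arrives at a -20.9 kcal/mol reaction energy in electronic energy between the reactant and the product, each at its lowest located minimum at B3LYP-D3(BJ)/def2-SVP in the gas phase. The single point with the exchanged basis set yields a -19.4 kcal/mol reaction energy in electronic energy between the reactant and the product, each at its lowest located minimum at B3LYP-D3(BJ)/6-31G(d)//B3LYP-D3(BJ)/def2-SVP in the gas phase. With the exchanged functional comes a -22.0 kcal/mol reaction energy in electronic energy between the reactant and the product, each at its lowest located minimum at ωB97X-D/def2-SVP//B3LYP-D3(BJ)/def2-SVP in the gas phase, and the last single point yields a -21.6 kcal/mol reaction energy in electronic energy between the reactant and the product, each at its lowest located minimum at ωB97X-D/6-311+G(d,p)//B3LYP-D3(BJ)/def2-SVP in the gas phase.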